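In `[H]/N=[C:6](/C)[NH:4]/[C:8](N)=[N:5]/C>>[H]/N=[C:6](/C)[N:5](C)/[C:8](N)=[N:4]/[H]` the bond to make is C6-N5 and the bond to break is N4-C6. What changes in this step is this: a carbon-nitrogen bond forms, a carbon-nitrogen bond breaks, a carbon-nitrogen single bond becomes a double bond and a carbon-nitrogen double bond becomes a single bond; the class of this step holds steps that start from one molecule, taken from two public data sets and computed anew, that share one pattern of such changes with it. The class takes in which changing bonds share an atom and leaves out all else in a structure; in size the members go up to 9 non-hydrogen atoms.

The reactant is a single open-chain molecule with two carbons, C6 and C8, joined through N4, which carries one hydrogen. C6 has a methyl group and a double bond to a nitrogen bearing one hydrogen. C8 has an amino group and a double bond to N5, and N5 carries a methyl group. C8 is the carbon of a guanidine, with three nitrogens on it. For a synthetic chemist this is a group transfer: the C6 unit, with its methyl group and its nitrogen, leaves N4 and lands on N5, two nitrogens of the same carbon C8. N4-C8 rises to a double bond and C8-N5 drops to a single bond. At the saddle point the reacting atoms C6, N4, C8 and N5 form a ring of four atoms. The product has N5 bearing the methyl group, C6 and C8 and no hydrogen, while N4 is an imine nitrogen with its hydrogen and a double bond to C8.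

Counted from the minimum at the reactant end of the path: electronic energies, gas phase, geometries from B3LYP-D3(BJ)/def2-SVP throughout. -0.1 kcal/mol: by so much this step's barrier moves from B3LYP-D3(BJ)/def2-SVP, 44.5 kcal/mol, to ωB97M-V/def2-TZVP, 44.4 kcal/mol. Over 83 steps of the class, computed alike, that change has a median of -0.6 kcal/mol; its middle eight tenths run from -2.2 kcal/mol to +4.5 kcal/mol: this step lies inside that span. Here the allowance outweighs the class's median move, -0.6 kcal/mol; for a next step computed alike expect the barrier at ωB97M-V/def2-TZVP within 5.1 kcal/mol of its barrier at B3LYP-D3(BJ)/def2-SVP plus the class's median: it held in eight of ten or more of these steps. This step itself: 44.5 kcal/mol at B3LYP-D3(BJ)/def2-SVP against 44.4 kcal/mol at ωB97M-V/def2-TZVP, 0.1 kcal/mol apart; with the median added 43.9 kcal/mol, 0.5 kcal/mol apart: within the allowance; on this step the median added makes the miss larger, not smaller. The 83 steps counted include this step.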